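Which groups sit at the reacting atoms in `Br[C:8]#[N+:7][O-:4].C/[CH:2]=[N:6]/c1ccccc1>>C[C@@H:2]1[O:4][N:7]=[C:8](Br)[N:6]1c1ccccc1`? Bromine stands on C8, the carbon end of `[O-:4][N+:7]#[C:8]Br`. N7, bonded to C8, carries the formal positive charge and O4 the formal negative charge. In `C/[CH:2]=[N:6]/c1ccccc1`, a methyl group and a hydrogen stand on C2, and a phenyl group stands on N6.

The step drawn here, read from left to right, is a 1,3-dipolar cycloaddition of a nitrile oxide to an imine.

Which atoms join? N6 of the imine attacks C8 of the nitrile oxide, and C8-N6 forms. O4 joins C2 of the imine, and O4-C2 forms.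

What becomes of the multiple bonds? C8-N7, drawn triple in the nitrile oxide, becomes a double bond. N6-C2, drawn double in the imine, drops to a single bond.

What is new in the product? `C[C@@H:2]1[O:4][N:7]=[C:8](Br)[N:6]1c1ccccc1` carries no formal charges and has a new five-membered ring, closed by the two new bonds. C2 is now a stereocentre bearing O4 beside its methyl group and hydrogen. C8 bears bromine and N6, and N6 bears the phenyl group, C2 and C8.

Counted from the separated molecules: electronic energies, gas phase, geometries from B3LYP-D3(BJ)/def2-SVP throughout.

From M06-2X/def2-TZVP to ωB97M-V/def2-TZVP this step's barrier goes from 10.3 kcal/mol to 7.2 kcal/mol: by -3.1 kcal/mol. Its class, 72 steps computed alike, has a median of -2.6 kcal/mol for that change, with eight of ten from -3.3 kcal/mol to -1.7 kcal/mol: this step lies inside that span. The barrier at ωB97M-V/def2-TZVP of a next step computed alike is estimated by its barrier at M06-2X/def2-TZVP with the class's median added, give or take 0.9 kcal/mol: the sum lay that near in eight of ten or more of the steps counted. Left as it stands, this step's 10.3 kcal/mol at M06-2X/def2-TZVP lies 3.1 kcal/mol from its barrier at ωB97M-V/def2-TZVP; adding the median gives 7.7 kcal/mol and leaves 0.5 kcal/mol: within the allowance. This step is itself among the 72 steps counted.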